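Question: for the reaction `CC[O-:5].C1CC1[CH2:1][Br:4]>>CC[O:5][CH2:1]C1CC1.[Br-:4]`, follow the changing bonds along the computed path and say where the transition state lies and how high the barrier is.

Answer. The structures come first. The reactant `CC[O-:5]` is an ethyl group on an oxygen atom, O5, which carries the formal negative charge. The reactant `C1CC1[CH2:1][Br:4]` has a methylene carbon, C1, that is bonded to the bromine atom Br4, to two hydrogen atoms and to one carbon of a three-membered carbon ring. In the product `CC[O:5][CH2:1]C1CC1` the same methylene carbon still holds the ring and its two hydrogen atoms, but its fourth neighbour is now O5, so that the oxygen sits between an ethyl group and a cyclopropylmethyl group and is neutral. The bromine atom leaves as `[Br-:4]`, and the negative charge now stands on it. The ring is drawn unchanged on both sides of the arrow. Two bonds therefore matter: O5-C1 forms and C1-Br4 breaks, both at the one carbon C1.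

Three things are open. Does the exchange at C1 pass through an intermediate, or is there a single climb? Where on the way does the top of the energy profile lie? How high is it?

Two conventions are needed for what comes next: bond orders are Wiberg bond orders in the IAO basis, and energies are given in electronic energy at B3LYP-D3(BJ)/ma-def2-SVP (with p functions on hydrogen) in a conductor-like polarizable continuum model of acetonitrile, unless something else is named, and a barrier is counted from the complex of the two partners; the geometries were optimised in that medium too.

On the question of an intermediate, the path has a single stage.

Now the top of the profile. What to look at there is the pair of distances from C1, one to the incoming oxygen and one to the bromine, each with its bond order. In the calculation, at 28% of the stretch of the path in which the bonds change the electronic energy at B3LYP-D3(BJ)/ma-def2-SVP (with p functions on hydrogen) in a conductor-like polarizable continuum model of acetonitrile is 7.6 kcal/mol above the complex of the two partners, with O5-C1 at 2.45 Å (bond order 0.19), C1-Br4 at 2.36 Å (0.57). This point is the saddle point itself: the transition state comes at 28% of the stretch of the path in which the bonds change. As to its character, judged by how far the bond changes have come, the transition state is early.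

How high, then, is the climb? The path's own value is a 7.6 kcal/mol barrier in electronic energy above the complex of the two partners at B3LYP-D3(BJ)/ma-def2-SVP (with p functions on hydrogen) in a conductor-like polarizable continuum model of acetonitrile. A single-point energy on the same geometries yields a 9.9 kcal/mol barrier in electronic energy above the complex of the two partners at ωB97M-V/def2-TZVP//B3LYP-D3(BJ)/ma-def2-SVP (with p functions on hydrogen) in a conductor-like polarizable continuum model of acetonitrile.

How far along does each bond reach the midpoint of its change? For the bond to bromine, C1-Br4 is half changed at 36% of the stretch of the path in which the bonds change. For the bond to oxygen, O5-C1 is half changed at 56% of that stretch.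

What remains is the product end of the stretch. The things to check there are whether O5 has settled at the distance of an ether bond from C1, what bond order is left between C1 and the bromine atom, and where the energy stands against the starting complex. The optimised path shows that at 100% of the stretch of the path in which the bonds change the electronic energy at B3LYP-D3(BJ)/ma-def2-SVP (with p functions on hydrogen) in a conductor-like polarizable continuum model of acetonitrile is 31.6 kcal/mol below the complex of the two partners, with O5-C1 at 1.54 Å (bond order 0.88), C1-Br4 at 2.99 Å (0.03).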